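Which bonds change in the step `COC(=O)[C:8](C#N)=[N+:4]=[N-:6].CC(=O)O[CH:5]=[CH2:7]>>COC(=O)[C@:8]1(C#N)[N:4]=[N:6][CH2:7][C@@H:5]1OC(C)=O`, and how does this step stand within its class? Two bonds have to be made, C8-C5 and N6-C7, and none has to be broken outright. As drawn, from left to right, this step is a 1,3-dipolar cycloaddition of a diazo compound to an alkene. The diazo compound carries a chain of three atoms, C8, N4 and N6, with a formal positive charge on N4 and a formal negative charge on N6. C8 also bears a methyl ester group and a cyano group, and it has no hydrogen. The alkene is vinyl acetate: C5 bears one hydrogen and the acetate oxygen, and C7 is a methylene end. On the product side stands one molecule, in which the two reactants are joined into a five-membered ring of C8, N4, N6, C7 and C5. C8-N4 drops to a single bond, and C5-C7 drops to a single bond. The double bond of the ring lies between N4 and N6, and neither nitrogen carries a formal charge on this side. The new bond C8-C5 links the carbon with the ester and cyano groups to the carbon with the acetate oxygen. The new bond N6-C7 links the terminal nitrogen to the methylene end. The product is drawn with a defined configuration at C8 and at C5. One set of geometries, optimised at B3LYP-D3(BJ)/def2-SVP, serves both levels; by reaction energy is meant the difference between the separate, relaxed molecules of the two sides; the energies are electronic, in the gas phase. This step's reaction energy is -21.7 kcal/mol at B3LYP-D3(BJ)/def2-SVP and -16.6 kcal/mol at B3LYP-D3(BJ)/def2-TZVP; that is a shift of +5.1 kcal/mol. Among the 719 steps counted for this class, the same change of level shifts the reaction energy by +4.7 kcal/mol in the median, by +3.8 kcal/mol to +6.3 kcal/mol in eight of ten; this step is among those counted and lies inside that span. As to a further step of the class, add 4.7 kcal/mol to the value at B3LYP-D3(BJ)/def2-SVP, and the result estimates its reaction energy at B3LYP-D3(BJ)/def2-TZVP, allowing 1.6 kcal/mol, as far as that span reaches from the median; the margin tells how well the one level can stand in for the other in this class, not how accurate either is. For this step the rule yields -21.7 kcal/mol plus 4.7 kcal/mol, that is -17.0 kcal/mol, where B3LYP-D3(BJ)/def2-TZVP gives -16.6 kcal/mol; the difference, 0.4 kcal/mol, is inside the margin. For steps of this kind the more reliable ωB97M-V/def2-TZVP puts the reaction energy about 11 kcal/mol lower than B3LYP-D3(BJ)/def2-TZVP does, which would make it about -28 kcal/mol for this step.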